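On seeing `[CH2:6]=[N:7][NH:3][CH:1](C)C` set beside `[CH3:6]/[N:7]=[NH+:3]\[C-:1](C)C`, the forecaster thought of a proton transfer within one molecule. The drawn structures say what has to happen: H1 sits on C1, the carbon that carries two methyl groups, and it ends on C6, the terminal methylene carbon. C1-H1 breaks and C6-H1 forms. In the product as drawn, C1 bears a formal negative charge and N3 a formal positive one, and C6 has become a methyl carbon.

The forecaster reasoned that the electrons of the breaking bond would stay on C1. It reasoned that C1 should be a very weak carbon acid, and that its two methyl groups should make negative charge there still harder to bear. C6 was thought to be only a weak base, fed through N7 by the lone pair on N3. The forecaster mistakenly judged that nothing in the product would spread the negative charge, which C1 in fact shares with N7 by resonance, and so concluded that the reaction should run strongly uphill. From that it inferred a late transition state, with the old bond expected to be stretched well past its normal length and the new bond expected to be somewhat the shorter of the two. The small ring through which H1 has to pass should, in the forecaster's view, add a further cost. The barrier should then be the reaction energy plus an extra amount, since the forecaster thought the charge separation would be only partly developed at the saddle point.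

What has to be known before any of this can be weighed? To begin with, whether the saddle point belongs to this transfer at all. The optimised structure has a single imaginary frequency of 1457i cm-1. Which bonds move in that mode? The analysis says that of the stretching of the two forming and breaking bonds in the imaginary mode, C1-H1 makes up 51%.

Next, where is H1 at the saddle point? The starting value is C1-H1 measuring 1.11 Å at the reactant end of the path. The same bond then appears as C1-H1 measuring 1.59 Å at the transition state. On this distance, the forecast of 1.48 Å for C1-H1 came out 0.11 Å too short, which counts as a hit. The other side of the transfer has to be asked about separately. The calculation finds C6-H1 measuring 1.38 Å, against C6-H1 measuring 1.11 Å at the product end of the path. The blind forecast of 1.32 Å for C6-H1 at the transition state came out 0.06 Å too short, which counts as a hit.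

Lengths alone leave open how much bonding remains in each contact. A convention is needed for that: by bond order is meant the Wiberg bond order in the IAO basis, by charge the IAO charge, at B3LYP-D3(BJ)/def2-SVP. The saddle point shows C1-H1 with a bond order of 0.38 at the transition state and C6-H1 with a bond order of 0.55. How far along is each bond on its own scale? By that count C1-H1 has covered 60% of the way to its product bond order, while C6-H1 has covered 58% of the way to its product bond order. The skeleton takes part as well, with C1-N3 with a bond order of 1.18 and C6-N7 with a bond order of 1.36. As for the course of the path, the path runs in one stage, and along the path C1-H1 and C6-H1 change together. Regarding the place of the saddle point between the two ends: the blind forecast that the transition state would be late does not hold: the transition state is central.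

Only the energies are left, and they need their convention too: unless something else is named, an energy here is an electronic energy at ωB97M-V/def2-TZVP on geometries from B3LYP-D3(BJ)/def2-SVP in the gas phase, and a barrier is counted from the minimum at the reactant end of the path. How do the two ends of the path stand to each other? The computed answer is a reaction energy of 25.9 kcal/mol in electronic energy between the minima at the two ends of the path at ωB97M-V/def2-TZVP//B3LYP-D3(BJ)/def2-SVP in the gas phase. Does the height of the saddle point depend on the functional? On the geometry's own footing there is a barrier of 46.5 kcal/mol in electronic energy above the minimum at the reactant end of the path at B3LYP-D3(BJ)/def2-SVP in the gas phase. A second functional brings a barrier of 51.0 kcal/mol in electronic energy above the minimum at the reactant end of the path at M06-2X/def2-TZVP//B3LYP-D3(BJ)/def2-SVP in the gas phase. The third functional puts the saddle point at a barrier of 49.7 kcal/mol in electronic energy above the minimum at the reactant end of the path at ωB97M-V/def2-TZVP//B3LYP-D3(BJ)/def2-SVP in the gas phase. For the height, the blind forecast of 56.0 kcal/mol for the barrier in electronic energy above the minimum at the reactant end of the path at ωB97M-V/def2-TZVP//B3LYP-D3(BJ)/def2-SVP in the gas phase came out 6.3 kcal/mol too high.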